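`COC(=O)C[C:5](=[CH2:3])[CH-:6][N+:1]#[C:7]C`

A methyl group sits on C7, and C3 is a terminal methylene carbon on C5 in the reaction `COC(=O)C[C:5](=[CH2:3])[CH-:6][N+:1]#[C:7]C>>COC(=O)C[C:5]1=[CH:6][N:1]=[C:7](C)[CH2:3]1`. The step drawn here, read from left to right, is a 1,5-electrocyclisation of a C-vinyl nitrile ylide. The reactant is an open chain of five atoms, running C3, C5, C6, N1, C7. C3 is joined by a double bond to C5, and C5 also carries a methylene group that links it to the methyl ester group. C6 bears one hydrogen and the formal negative charge, and it joins C5 to N1. N1 bears the formal positive charge and is joined to C7 by a triple bond. The two ends of the chain, C3 and C7, are the atoms that become bonded. The new bond C7-C3 forms and closes a five-membered ring. C5-C3 drops to a single bond, C6-C5 rises to a double bond, and C7-N1 goes from triple to double. The product carries no formal charge, and C3 is now a ring methylene carbon. Measured from the reactant at its lowest located minimum, the two barriers share one level, B3LYP-D3(BJ)/def2-SVP in the gas phase, which also gave geometries and harmonic frequencies; in this class one molecule passes through the saddle point. A barrier with zero-point energy is the electronic barrier plus the change in the energy that vibrations retain at absolute zero. -0.6 kcal/mol: that is the correction of this step, whose barrier is 15.1 kcal/mol in electronic energy and 14.5 kcal/mol with zero-point energy. Counted over 73 of the class's steps, the correction has a median of -0.5 kcal/mol; the middle four fifths reach from -0.6 kcal/mol to -0.3 kcal/mol; the step told here lies at the lower end of that range. A margin of 0.2 kcal/mol around the electronic barrier less 0.5 kcal/mol took in at least four in five of these steps: keep it for a further step. For this step the median correction gives 14.6 kcal/mol, the computed barrier 14.5 kcal/mol: a gap of 0.1 kcal/mol, inside the margin.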